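`C=C[N:1]=[N+:6]=[N-:3].CS(=O)(=O)/[CH:4]=[CH:5]/C>>C=C[N:1]1[N:6]=[N:3][C@@H:4](S(C)(=O)=O)[C@@H:5]1C`

`C[N:1]=[N+:6]=[N-:3].CS(=O)(=O)/[CH:4]=[CH:5]/C>>CS(=O)(=O)[C@@H:4]1[N:3]=[N:6][N:1](C)[C@H:5]1C`

The pair shown is made of two reactions of a single class: each time, from left to right as drawn, a 1,3-dipolar cycloaddition of an azide to an alkene.

Both reactions start from the same alkene partner: a carbon-carbon double bond, C5-C4, with a methylsulfonyl group on C4 and a methyl group on C5. Beside it on the left-hand side stands an azide, a chain of three nitrogens, N1, N6 and N3, with a plus charge drawn on N6 and a minus charge on N3. In the vinyl member this is vinyl azide, and in the methyl member it is methyl azide. The right-hand side of each reaction is a single molecule with a ring of five atoms: N1, N6, N3, C4 and C5. That ring has two bonds the left-hand side lacks, N1-C5 and N3-C4. C5-C4 drops to a single bond, N1-N6 as drawn drops to a single bond, and the two formal charges are gone. The one group that changes is the substituent on N1: a vinyl group in the vinyl member, a methyl group in the methyl member. On the left-hand side it sits directly on N1, the end nitrogen of the azide. On the right-hand side it sits on N1 again, now a ring nitrogen bonded to C5 and N6.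

What is compared throughout is the electronic reaction energy in the gas phase; lower means more negative or less positive, and a lower member is named only where the two differ by more than 1.0 kcal/mol; one definition serves both members: right-hand side less left-hand side, taken between the separate, relaxed molecules of the two sides; structures are not part of the comparison: reactants and products are those optimised at B3LYP-D3(BJ)/def2-SVP for both levels.

Taken at B3LYP-D3(BJ)/def2-SVP, the reaction energy is -33.1 kcal/mol in the vinyl member's case and -32.7 kcal/mol in the methyl member's: too close to call, the difference being 0.4 kcal/mol.

The reaction energies at B3LYP-D3(BJ)/def2-TZVP are -25.1 kcal/mol (the vinyl member) and -23.9 kcal/mol (the methyl member): the vinyl member is lower in reaction energy by 1.2 kcal/mol.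

The methyl member's reaction energy less the vinyl member's equals the energy of an exchange on paper, in which the methyl member's reaction runs forwards and the vinyl member's backwards.

As the level changes, the vinyl member's reaction energy shifts by +8.0 kcal/mol, the methyl member's by +8.8 kcal/mol; that takes the difference from +0.4 kcal/mol to +1.2 kcal/mol: a change of 0.8 kcal/mol.

For this class the count runs over 837 pairs, which draw on 758 reactions: a reaction energy shifts by 6.8 kcal/mol in the median, a difference by 0.5 kcal/mol (sizes only); eight in ten differences change by 1.0 kcal/mol at most; a lower member can be named at B3LYP-D3(BJ)/def2-SVP in 574 pairs: at B3LYP-D3(BJ)/def2-TZVP the same member is lower in 490, the other in 1, and the call is too close in 83; this pair was itself counted for the class.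

If a further pair from the class is to be judged, the difference at B3LYP-D3(BJ)/def2-SVP is kept as the estimate at B3LYP-D3(BJ)/def2-TZVP, with 1.0 kcal/mol either way covering eight cases out of ten; the lower member stays the lower in 490 of 574 pairs that can be ranked; for a single reaction energy the median shift is 6.8 kcal/mol: at least twice a difference's 0.5 kcal/mol; the counts compare one setting with the other and give no verdict on either level.

This pair: a change of 0.8 kcal/mol in the difference, within the 1.0 kcal/mol that covers eight pairs in ten; and a ranking is possible at B3LYP-D3(BJ)/def2-TZVP (the vinyl member lower) but not at B3LYP-D3(BJ)/def2-SVP.

How often such an estimate holds was counted on some computed cases of the class; for further cases it may hold less often.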